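Look at the reaction on the board, and start with the groups at its reacting atoms: `Br[c:6]1[cH:3][cH:8]o[cH:5]1.O=C1C=CC(=O)[CH:4]=[C:7]1F>>O=C1C=CC(=O)[C@H:4]2[C@H:8]3O[C@H:5]([C:6](Br)=[CH:3]3)[C@@:7]12F`. As drawn, from left to right, this step is a Diels-Alder reaction. What is the left-hand molecule, `Br[c:6]1[cH:3][cH:8]o[cH:5]1`? It is a furan carrying bromine: a five-membered ring of four carbons and one oxygen. Bromine sits on C6, and C6 stands next to C5, one of the two ring carbons bonded to the oxygen. C8 is the other one, and C3 lies between C8 and C6. You can draw the double bonds of this ring as C8-C3 and C6-C5, and C5 and C8 each carry one hydrogen. And its partner, `O=C1C=CC(=O)[C:7](F)=[CH:4]1`? It is a benzoquinone carrying fluorine: a six-membered carbon ring with two carbonyl groups. The double bond that reacts is C4-C7. Fluorine sits on C7, hydrogen sits on C4, and each of these two carbons is bonded to a carbonyl carbon. What stands on the right, `O=C1C=CC(=O)[C@:7]2(F)[C@@H:5]3O[C@@H:8]([CH:3]=[C:6]3Br)[C@H:4]12`? It is one molecule, made from the two. You can point to two new bonds, C8-C4 and C5-C7. C4-C7 drops to a single bond. C8-C3 and C6-C5 each drop to a single bond as well, and C3-C6 rises to a double bond. The new ring runs C4, C8, C3, C6, C5, C7 and has six carbons. The oxygen spans that ring, bonded to C5 and to C8. C7 is now bonded to three carbons and to fluorine, and C4 to three carbons and one hydrogen. A reaction energy is the difference between the separate, relaxed molecules of the two sides; only the level of the energy changes: the geometries are those of B3LYP-D3(BJ)/def2-SVP; the energies are electronic, in the gas phase. This step's reaction energy is 2.7 kcal/mol at B3LYP/def2-SVP and -6.5 kcal/mol at B3LYP-D3(BJ)/def2-SVP: a shift of -9.2 kcal/mol; the two levels give the reaction energy opposite signs. For this class (4,069 counted steps), the median shift is -9.3 kcal/mol and eight of ten fall between -11.3 kcal/mol and -7.7 kcal/mol; among those counted, this step lies inside that span. As to a further step of the class, the class's rule gives its reaction energy at B3LYP-D3(BJ)/def2-SVP as the one at B3LYP/def2-SVP less 9.3 kcal/mol, allowing 2.0 kcal/mol (how far the span above reaches from its median); the margin is on the shift between the two levels alone, not on how accurate either level is. Applied to this step, the rule turns 2.7 kcal/mol into -6.6 kcal/mol (less 9.3 kcal/mol); at B3LYP-D3(BJ)/def2-SVP the calculation gives -6.5 kcal/mol, a gap of 0.1 kcal/mol, inside the margin.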